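`CS(=O)(=O)[N:8]=[N+:1]=[N-:2].C1[CH:6]=[CH:3]1`

Let's start with the bonds that have to be made, N8-C6 and N2-C3, and you can read both off the reaction as drawn: `CS(=O)(=O)[N:8]=[N+:1]=[N-:2].C1[CH:6]=[CH:3]1>>CS(=O)(=O)[N:8]1[N:1]=[N:2][C@@H:3]2C[C@H:6]12`. The step drawn here, read from left to right, is a 1,3-dipolar cycloaddition of an azide to an alkene.

Take the azide on the left. Its chain of three nitrogens runs N8, N1, N2, and N8 carries the methanesulfonyl group. N1 bears a formal plus charge, N2 a formal minus charge. Now take the other partner. It is a three-membered ring with one double bond and one methylene carbon. The double bond joins C3 and C6.

What do you have to do to these two molecules? You join N8 to C6 and N2 to C3, so the chain closes onto the double bond. And what has to give way? In the drawing no two atoms come apart. C6-C3 drops to a single bond, and N8-N1 drops to a single bond. N1-N2 is drawn double on both sides, and the formal charges on N1 and N2 are gone on the right. What you get is a five-membered ring fused to the three-membered ring.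

Now you walk along the path from the left side to the right, and you need two conventions for that. For the energies, note that the level is B3LYP-D3(BJ)/def2-SVP in the gas phase, the energies are given in electronic energy and a barrier is counted from the complex of the two partners, unless something else is named. For the bonds, note that the bond orders are of Wiberg's kind, in the IAO basis and the charges are IAO charges.

Look at N8-C6 and N2-C3: at 25% of the stretch of the path in which the bonds change, the electronic energy at B3LYP-D3(BJ)/def2-SVP in the gas phase is 15.0 kcal/mol above the complex of the two partners, with N8-C6 at 2.29 Å (bond order 0.19), N2-C3 at 2.33 Å (0.20). Where does the transition state lie? The transition state comes at 31% of the stretch of the path in which the bonds change. How high does it stand? The calculation gives a barrier that comes to 15.5 kcal/mol above the complex of the two partners, in electronic energy at B3LYP-D3(BJ)/def2-SVP in the gas phase. Beside that stands a barrier that comes to 18.1 kcal/mol above the complex of the two partners, in electronic energy at ωB97M-V/def2-TZVP//B3LYP-D3(BJ)/def2-SVP in the gas phase.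

Is the transition state early or late? Early or late is judged here by the bond orders: on average the two forming bonds have come 26% of their way at the transition state (early under 40%, late over 60%), which makes it early; the place on the way, in per cent of the stretch, is a second measure. Which of the two new bonds has come further at the transition state? At the transition state, N2-C3 and N8-C6 are about equally far along. Do N8-C6 and N2-C3 change together, or one after the other? Along the path N2-C3 and N8-C6 change together.

Now return to N8-C6 and N2-C3: at 97% of the stretch of the path in which the bonds change, the electronic energy at B3LYP-D3(BJ)/def2-SVP in the gas phase is 35.2 kcal/mol below the complex of the two partners, with N8-C6 at 1.56 Å (bond order 0.93), N2-C3 at 1.52 Å (0.99). At 97% of that stretch the path is not yet at its end: the energy there lies 10.1 kcal/mol above the minimum at the product end of the path. The step has a reaction energy that comes to -45.3 kcal/mol between the minima at the two ends of the path, in electronic energy at B3LYP-D3(BJ)/def2-SVP in the gas phase.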